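A: Here is what the forecaster saw: `n1ccccc1-c1oc(=O)n(C[N:7]2CCC[C@@H](C)C2)n1.[CH3:9][Br:8]>>C[C@@H]1CCC[N@+:7](Cn2nc(-c3ccccn3)oc2=O)([CH3:9])C1.[Br-:8]`. The forecaster pictured N7 attacking C9 while Br8 left.

B: What happens here is a displacement of halide from an alkyl halide by a tertiary amine. Which bonds change?

A: N7-C9 forms and C9-Br8 breaks. The substrate is a six-membered ring with a methyl group on one ring carbon, and a methylene joins its nitrogen to a second ring, which carries a pyridine ring.

B: What would the cost of that step be, seen from the structures alone?

A: The forecaster reasoned that a neutral pair would become a cation and an anion. It argued that separating charge between bare molecules would be costly. The forecaster reasoned that this cost would make the transition state late, with C9-Br8 stretched and N7-C9 fairly short.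

B: What would help the step?

A: The forecaster judged that bromide was a good leaving group and that the methyl carbon was unhindered. It thought that the amine, with its three alkyl-type substituents, was a fairly strong nucleophile.

B: And the ring on the methylene?

A: The forecaster reasoned that this electron-withdrawing unit would weaken the donor ability of the lone pair on N7, and that the barrier should rise compared with a simple trialkylamine. It expected a slightly later transition state as well.

B: Would anything pull the other way?

A: The forecaster thought that the large polarisable substrate could stabilise the charge-separated structure. It reasoned that attractive contact with the departing bromine should offset part of the climb.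

B: Now the calculation. What stands behind its numbers?

A: Gas-phase electronic energy is meant, measured from the isolated molecules, if nothing else is said. The neural network potential OrbMol v2 yielded coordinates and energies.

B: How high is the step?

A: The computed answer is a 22.2 kcal/mol barrier. The blind guess of 19.0 kcal/mol for the barrier lay 3.2 kcal/mol too low. The barrier is that of a single initial conformer.

B: What does the saddle point look like around C9?

A: The optimised structure shows an angle N7-C9-Br8 of 175° at the transition state. The charges and the Wiberg bond orders are those of GFN2-xTB. The two changing bonds show a bond order of 0.37 for N7-C9 in the transition structure and a bond order of 0.57 for C9-Br8.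

B: And the lengths, taking the new bond for a start?

A: The computed structures show N7-C9 measuring 1.50 Å at the product end and N7-C9 at 1.96 Å at the transition state. The guess of 2.08 Å for N7-C9 ended up 0.12 Å too long.

B: The bond to bromine?

A: Here the calculation returns C9-Br8 at 1.94 Å at the reactant end and C9-Br8 at 2.48 Å in the transition structure. The guess of 2.48 Å for C9-Br8 was right to the printed digit. The potential was fitted to ωB97M-V with def2-TZVPD.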